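Student: Take `[CH2:4]=[S+:2][O-:1].CO[C:9]#[C:6]C>>CO[C:9]1=[C:6](C)[O:1][S:2][CH2:4]1`: what happens along the way from the left side to the right?

Tutor: Start with the bonds that have to be made and broken. Two bonds form: C4-C9 and O1-C6. No bond has to break: every pair of atoms joined on the left stays joined on the right. C4-S2 drops to a single bond. C9-C6 is triple on the left and double on the right.

Now the partners. In `[CH2:4]=[S+:2][O-:1]`, C4 is a methylene end, double-bonded to S2; S2 carries a formal plus charge and holds O1, which carries a formal minus charge. In `C[C:6]#[C:9]OC`, C9 bears the methoxy group and C6 the methyl group. C4 and O1 are the two outer atoms of the chain through S2, and C9 and C6 are the two carbons of the triple bond. On the right, O1, S2, C4, C9 and C6 make up a ring of five atoms, and the formal charges are gone. In that ring, O1 is bonded to C6 and S2, and C4 is bonded to C9 and S2. The double bond of the ring lies between C9 and C6, with the methoxy group still on C9 and the methyl group still on C6.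

The step drawn here, read from left to right, is a 1,3-dipolar cycloaddition of a sulfine (a thiocarbonyl oxide) to an alkyne.

For the numbers, here the level is B3LYP-D3(BJ)/def2-SVP in the gas phase, energies are told in electronic energy and a barrier is measured from the complex of the two partners, save where something else is named. The charges are IAO charges and the bond orders are of Wiberg's kind, in the IAO basis.

Take the pairs C4, C9 and O1, C6 and read how they stand: 2% into the stretch of the path in which the bonds change, the electronic energy at B3LYP-D3(BJ)/def2-SVP in the gas phase stands at 10.8 kcal/mol above the complex of the two partners; C4-C9 is 2.51 Å long (bond order 0.07), O1-C6 is 2.69 Å long (0.04).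

How high is the climb? The calculation gives an 18.1 kcal/mol barrier at B3LYP-D3(BJ)/def2-SVP in the gas phase, in electronic energy, above the complex of the two partners. The same climb comes out as a 25.4 kcal/mol barrier at ωB97M-V/def2-TZVP//B3LYP-D3(BJ)/def2-SVP in the gas phase, in electronic energy, above the complex of the two partners.

Where on the path does the transition state lie? The transition state lies at 27% of the stretch of the path in which the bonds change.

Is that early or late? Early or late is judged here by the bond orders: on average the two forming bonds have come 30% of their way at the transition state (early under 40%, late over 60%), which makes it early; the place on the way, in per cent of the stretch, is a second measure.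

Which of the two new bonds has come further there? At the transition state, C4-C9 is further along than O1-C6.

Do C4-C9 and O1-C6 change side by side or one after the other? Along the path C4-C9 changes before O1-C6. C4-C9 reaches half of its change at 32% of the stretch of the path in which the bonds change, and O1-C6 reaches half of its change at 57% of that stretch. Along the path the bonds change in one stage.

Turn again to C4-C9 and O1-C6: 97% into the stretch of the path in which the bonds change, the electronic energy at B3LYP-D3(BJ)/def2-SVP in the gas phase stands at 39.5 kcal/mol below the complex of the two partners; C4-C9 is 1.52 Å long (bond order 0.98), O1-C6 is 1.55 Å long (0.91).

At 97% of that stretch the path is not yet at its end: the energy there lies 19.8 kcal/mol above the minimum at the product end of the path. The step has a reaction energy of -59.3 kcal/mol at B3LYP-D3(BJ)/def2-SVP in the gas phase, in electronic energy, between the minima at the two ends of the path. The def2-SVP basis is too small for the bonds of oxidised sulfur. On the same geometries the more reliable ωB97M-V/def2-TZVP gives this step a reaction energy of -50.7 kcal/mol.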